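`C/[N+:3]([CH2-:4])=[CH:8]\[C:9](C)=O.COB(OC)[C:7]#[CH:5]`

On the left of the drawing stands a chain of three atoms, C4, N3 and C8. C4 is a methylene end with a formal negative charge. N3 bears a methyl group and a formal positive charge, and a double bond joins it to C8. C8 carries one hydrogen and an acetyl group, whose carbonyl carbon is C9. The other molecule is a terminal alkyne: C5 carries a hydrogen, and C7 carries a boron atom with two methoxy groups on it. Written out, the step is `C/[N+:3]([CH2-:4])=[CH:8]\[C:9](C)=O.COB(OC)[C:7]#[CH:5]>>COB(OC)[C:7]1=[CH:5][CH2:4][N:3](C)[C@@H:8]1[C:9](C)=O`.

As drawn, from left to right, this step is a 1,3-dipolar cycloaddition of an azomethine ylide to an alkyne.

Two bonds form, C8-C7 and C4-C5. C7, with its boron atom, is joined to C8, with its acetyl group; C5, with its hydrogen, is joined to C4. The drawn product holds a five-membered ring with one nitrogen atom in it. C7-C5 is triple on the left of the drawing and double on the right; N3-C8 is double on the left and single on the right. The ring carbon with the acetyl group is a stereocentre in the product. The drawing leaves open the place of the transition state, its height and the order of the two new bonds.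

The numbers need a convention. Here the level is B3LYP-D3(BJ)/def2-SVP in the gas phase and the energies are given in electronic energy, unless something else is named; a barrier is counted from the complex of the two partners. Also, by bond order is meant the Wiberg bond order in the IAO basis. The atoms to look at are C8 and C7, and C4 and C5. In the calculation, 2% of the way along the stretch of the path in which the bonds change the electronic energy at B3LYP-D3(BJ)/def2-SVP in the gas phase lies 1.9 kcal/mol above the complex of the two partners; C8-C7 measures 2.85 Å (bond order 0.06), C4-C5 measures 2.58 Å (0.10).

Where does the transition state lie? The transition state lies at 21% of the stretch of the path in which the bonds change.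

How high does it stand? The calculation finds a 4.3 kcal/mol barrier in electronic energy above the complex of the two partners at B3LYP-D3(BJ)/def2-SVP in the gas phase. Beside it stands a 6.7 kcal/mol barrier in electronic energy above the complex of the two partners at ωB97M-V/def2-TZVP//B3LYP-D3(BJ)/def2-SVP in the gas phase.

How far have the two forming bonds come there in bond order? At the transition state the two forming bonds stand, on average, at 21% of their change in bond order; under 40% counts as early and over 60% as late, so it is early; the per cent of the stretch measures something else, the place on the way.

The same atom pairs, C8 with C7 and C4 with C5, come up again at another point of the path. 25% of the way along the stretch of the path in which the bonds change the electronic energy at B3LYP-D3(BJ)/def2-SVP in the gas phase lies 4.0 kcal/mol above the complex of the two partners; C8-C7 measures 2.69 Å (bond order 0.17), C4-C5 measures 2.12 Å (0.40). The path goes on beyond the point at 25% of that stretch: the energy there is still 57.6 kcal/mol above the minimum at the product end of the path. The step has a reaction energy in electronic energy between the minima at the two ends of the path at B3LYP-D3(BJ)/def2-SVP in the gas phase that comes to -53.6 kcal/mol.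

Do the two new bonds change together or one after the other? Along the path C4-C5 changes before C8-C7. The path has a single stage. In figures, C4-C5 reaches half of its change at 32% of the stretch of the path in which the bonds change, and C8-C7 reaches half of its change at 65% of that stretch.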